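Let us start with what the board shows. The ring `O=c1[cH:8][c:5](C(F)(F)F)[cH:2][cH:1]o1` carries a trifluoromethyl group on C5, and C5 stands next to C8, one end of the diene. C8 is also joined to the carbonyl carbon, while the other end of the diene, C1, is joined to the ring oxygen. The partner is the alkyne `[CH:3]#[C:4]C(F)(F)F`, with a second trifluoromethyl group on C4, an atom that gains a bond. Drawn with its labels, the trifluoromethyl member is `O=c1o[cH:1][cH:2][c:5](C(F)(F)F)[cH:8]1.FC(F)(F)[C:4]#[CH:3]>>O=C1O[C@H:1]2[CH:2]=[C:5](C(F)(F)F)[C@@H:8]1[CH:3]=[C:4]2C(F)(F)F`. The hydrogen member has `[CH:3]#[CH:4]` as its partner, a hydrogen on C4, and the same ring. Two bonds form, C8-C3 and C1-C4. Around the ring, C5-C2 rises to a double bond, and C8-C5 and C2-C1 each drop to a single bond; in the alkyne, C3-C4 drops from a triple to a double bond.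

From the structures the forecaster mistakenly expected the ring oxygen to push electron density onto C1 and make it the nucleophilic end of the diene; in fact the oxygen donates to C2 and C8, and C1 is the electrophilic end. The forecaster likewise mistook C8 beside the carbonyl for the electrophilic end, though it is the nucleophilic one. The forecaster expected the unsubstituted alkyne to be a poor partner that interacts weakly with the diene in both directions. The forecaster reasoned that the trifluoromethyl group on C4 would lower the empty orbital of the alkyne and polarize the triple bond. The forecaster then took C4 for the electrophilic end, probably wrongly, since this group usually makes the far carbon, C3, the electrophilic one. On those premises the forecaster pictured C1 bonding to C4 as a matched pairing that would gain charge-transfer stabilization at the transition state. The forecaster concluded that the trifluoromethyl member should have the lower barrier, and it also guessed the size of the gap.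

The level is ωB97M-V/def2-TZVP//B3LYP-D3(BJ)/def2-SVP in the gas phase and the energies are given in electronic energy, unless something else is named; a barrier is counted from the separated molecules. The blind forecast that the trifluoromethyl member would have the lower barrier holds: the barrier in electronic energy above the separated molecules at ωB97M-V/def2-TZVP//B3LYP-D3(BJ)/def2-SVP in the gas phase for the trifluoromethyl member, 18.6 kcal/mol, is lower than that for the hydrogen member, 21.8 kcal/mol. On the size of the gap, the blind forecast of 2.5 kcal/mol for the gap by which the trifluoromethyl member would lie below the other, both barriers taken in electronic energy above the separated molecules at ωB97M-V/def2-TZVP//B3LYP-D3(BJ)/def2-SVP in the gas phase, came out 0.7 kcal/mol too small, which counts as a hit. Setting one member beside the other, the barrier in electronic energy above the separated molecules at ωB97M-V/def2-TZVP//B3LYP-D3(BJ)/def2-SVP in the gas phase of the trifluoromethyl member lies 3.2 kcal/mol below that of the hydrogen member.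

Now we look at each transition state. By bond order is meant the Wiberg bond order in the IAO basis, by charge the IAO charge, at B3LYP-D3(BJ)/def2-SVP. The transition state is early in both members. The group sits on C4. We ask about C1-C4, then about C8-C3. At the transition state of the hydrogen member, C1-C4 and C8-C3 are about equally far along, and at the transition state of the trifluoromethyl member, C8-C3 and C1-C4 are about equally far along. Across the pair, the two members are about the same in the share of its change in bond order that C8-C3 has made, the share of its change in bond order that C1-C4 has made, the charge on C8 and the charge on C1, all at the transition state.

That leaves the two alkyne carbons. We begin with the carbon that carries the group: the charge on C4 at the transition state of the trifluoromethyl member, -0.11 e, is more positive than that at the transition state of the hydrogen member, -0.20 e. Its neighbour comes next: the charge on C3 at the transition state of the trifluoromethyl member, -0.14 e, is more positive than that at the transition state of the hydrogen member, -0.17 e.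

The step ends at the bicyclic products `O=C1O[C@H]2C=C(C(F)(F)F)[C@@H]1C=C2C(F)(F)F` and `O=C1O[C@H]2C=C[C@@H]1C(C(F)(F)F)=C2`. For that end of the path, the reaction energy in electronic energy between the separate, relaxed molecules of the two sides at ωB97M-V/def2-TZVP//B3LYP-D3(BJ)/def2-SVP in the gas phase for the trifluoromethyl member, -47.1 kcal/mol, is lower than that for the hydrogen member, -41.7 kcal/mol.

Back to the barriers for one last look: the barrier in electronic energy above the separated molecules at B3LYP-D3(BJ)/def2-SVP in the gas phase for the trifluoromethyl member, 14.2 kcal/mol, is lower than that for the hydrogen member, 17.7 kcal/mol.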